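At the reactant end of the path stands a closed six-membered ring, with all of its bonds in place. The step is drawn, with labels on the atoms that take part, as `O=[C:9]1[CH2:7][C:8](Br)=[CH:6][C@@H:1](c2ccccc2)[O:4]1>>O=[C:9]=[O:4].Br[C:8](=[CH2:7])/[CH:6]=[CH:1]/c1ccccc1`. The step drawn here, read from left to right, is a retro-hetero-Diels-Alder loss of carbon dioxide from a 3,6-dihydro-2-pyranone to a diene.

Read on the left side, the ring runs from the carbonyl carbon C9 to the methylene carbon C7, on to C8, which bears the bromine, across the double bond to C6, which bears one hydrogen, on to C1, which bears the phenyl group and one hydrogen, then to the ring oxygen O4, and back to C9. The carbonyl oxygen stands outside the ring, on C9.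

On the right side, two molecules stand where there was one. C9 has left with O4 and the carbonyl oxygen as carbon dioxide, and the four carbons C7, C8, C6 and C1 remain as an open chain, with the bromine on C8 and the phenyl group on C1. Two bonds must therefore break: C7-C9 breaks and C1-O4 breaks. These are the two links between the carbon dioxide unit and the chain. The remaining changes are changes of order between atoms already joined: O4-C9 rises to a double bond, C7-C8 rises to a double bond, C6-C1 rises to a double bond, and C8-C6 drops to a single bond. The one carbon-carbon double bond of the ring, C8-C6, thus gives way to the two of the chain, C7-C8 and C6-C1.

Three questions stay open at this stage. How high does the path climb? Where along the path does the transition state lie? And do C7-C9 and C1-O4 change together, or one after the other?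

For the energies, barriers are counted from the minimum at the reactant end of the path; unless something else is named they are given in electronic energy, in the gas phase, at B3LYP-D3(BJ)/def2-SVP. For the two links, the bond orders are of Wiberg's kind, in the IAO basis.

The pair to watch is C7-C9 and C1-O4. At 2% of the stretch of the path in which the bonds change the electronic energy at B3LYP-D3(BJ)/def2-SVP in the gas phase is 12.1 kcal/mol above the minimum at the reactant end of the path, with C7-C9 at 1.53 Å (bond order 0.94), C1-O4 at 1.58 Å (0.82).

The next thing to look at is which of the two links gives way at which point of the stretch. C1-O4 is half changed at 37% of the stretch of the path in which the bonds change.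

Next along the path stands the saddle point. The transition state comes at 54% of that stretch, and judged by how far the bond changes have come, the transition state is central. The climb to it comes out as a barrier of 30.2 kcal/mol in electronic energy above the minimum at the reactant end of the path at B3LYP-D3(BJ)/def2-SVP in the gas phase. Beside it stands a barrier of 37.6 kcal/mol in electronic energy above the minimum at the reactant end of the path at ωB97M-V/def2-TZVP//B3LYP-D3(BJ)/def2-SVP in the gas phase. At that saddle point, C1-O4 is further along than C7-C9 at the transition state.

Then comes the other link: C7-C9 is half changed at 66% of the stretch of the path in which the bonds change. As for the sequence, along the path C1-O4 changes before C7-C9. Along the path the bonds change in one stage.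

The same pair of bonds is the thing to look at once more, now on the product side of the saddle point. At 77% of the stretch of the path in which the bonds change the electronic energy at B3LYP-D3(BJ)/def2-SVP in the gas phase is 24.5 kcal/mol above the minimum at the reactant end of the path, with C7-C9 at 2.02 Å (bond order 0.30), C1-O4 at 2.40 Å (0.06). The point at 77% of that stretch is not the path's end: its energy stands 29.9 kcal/mol above the minimum at the product end of the path. The calculation gives a reaction energy in electronic energy between the minima at the two ends of the path at B3LYP-D3(BJ)/def2-SVP in the gas phase that comes to -5.4 kcal/mol.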